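Two substituents stand on the reacting atoms in the case at hand, `CO[C:4]1=[CH:9][C:2](=O)[C@@H:1]1CC#N>>CO/[C:4]([CH:9]=[C:2]=O)=[CH:1]/CC#N`: a methoxy group on C4 and a cyanomethyl group on C1. In the reactant, these atoms belong to a four-membered carbocycle, a cyclobutenone. C2 is the carbonyl carbon. C9 carries one hydrogen and is joined to C4 by the ring double bond. C1 is the saturated ring carbon: it is bonded to C2 and to C4, and it carries one hydrogen beside the cyanomethyl group. It is also the one stereocentre of the reactant. The methylene of the cyanomethyl group links C1 to the cyano group, and nothing in that side chain changes as drawn.

Now set the two sides of the arrow next to each other. The product has no ring. C2-C1 breaks, and that one event opens the cycle and leaves an open chain that runs from C1 through C4 and C9 to C2, with the carbonyl oxygen at its end. C2-C9 rises to a double bond, which makes C2 the central carbon of a ketene. C4-C1 rises to a double bond, and C9-C4 drops to a single bond. One bond breaks and none forms; the other three changes are changes of bond order. The product is a vinylketene, and C1 is now an alkene carbon with no stereocentre left. As drawn, the methoxy group and the cyanomethyl group stand trans across C4-C1. How high is the barrier to this opening?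

Each number in a solvent rests on single points at the gas-phase geometries, in electronic energy at B3LYP-D3(BJ)/def2-SVP, and is set against the gas phase; the barrier is counted from the minimum at the reactant end of the path; up to 0.5 kcal/mol counts as about the same. For this ring opening, the calculation gives a barrier of 27.2 kcal/mol in the gas phase. With the conductor-like model, acetonitrile raises the barrier by 2.6 kcal/mol; toluene raises it by 1.4 kcal/mol. With SMD, acetonitrile raises the barrier by 2.8 kcal/mol; toluene raises it by 1.7 kcal/mol. The conductor-like model and SMD lie within 0.5 kcal/mol of each other in the barrier, for each solvent. The charges are IAO charges. The labelled atoms are the ring carbons of the drawn reactant, C1, C2, C4 and C9: C2-C1 breaks, C2-C9 and C4-C1 rise to double bonds, and C9-C4 drops to a single bond. The labelled atoms bear 0.23 e more charge, whatever its sign, at the transition state than at the reactant end of the path. Of every 100 steps computed alike whose labelled atoms bear over 0.10 e more charge, signs aside, at the transition state, acetonitrile in the conductor-like model lowers the barrier in 64, leaves it about the same in 21 and raises it in 15: this step is one of the 15 with the higher barrier; in SMD acetonitrile raises this step's barrier.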